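The forecaster thought first that the alkene of the allyl group would be an ordinary unactivated one, with the large conjugated end of the substrate too remote to count. The step as drawn is `C1C(N(/C(S1)=N/N=C/c1cc2[n+](cc[n+](c2cc1)[O-])[O-])C[CH:4]=[CH2:6])=O.c1cc([C:8]#[N+:1][O-:3])ccc1F>>[C@@H:4]1(CN2/C(SCC2=O)=N/N=C/c2ccc3[n+](cc[n+](c3c2)[O-])[O-])[O:3][N:1]=[C:8]([CH2:6]1)c1ccc(F)cc1`. Read left to right, the step is a cycloaddition of a nitrile oxide to a terminal alkene. The substrate carries its allyl group on the nitrogen of a five-membered ring that also holds sulfur and a carbonyl group. C4 and C6 are the two alkene carbons, and C6 is the terminal one. In the other reactant, the fluorophenyl nitrile oxide, C8 is bonded to N1 and N1 to O3. In the product, C6-C8 and C4-O3 are new bonds, and C4, C6, C8, N1 and O3 make up a new ring.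

The forecaster was given the drawings, the changing bonds, the method and what was asked, and no number. The forecaster reasoned that a strongly exothermic step should have an early transition state. The forecaster expected both new bonds to be long there, with C6-C8 ahead of C4-O3. It argued that the carbon end of the dipole should have the larger frontier orbital coefficient. It also argued that the terminal carbon C6 should be the easier one to reach. The oxygen end would then be the one left behind.

The forecaster judged the barrier by simple pairs of a nitrile oxide and an alkene. It thought the alkyl group on the alkene should bring the value down. It thought the attraction between two large molecules should do the same. The forecaster concluded that the barrier should come out somewhat below that of the simple pairs.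

How large is the barrier, then? The origin of energies and geometries is the neural network potential OrbMol v2. The potential was fitted to ωB97M-V with def2-TZVPD. A small network trained on like steps at the potential's target DFT level corrected both geometries and energies. The scale is gas-phase electronic energy, from the separate molecules. The calculation arrives at an activation barrier of 11.3 kcal/mol. The blind guess of 10.0 kcal/mol for the barrier was 1.3 kcal/mol too low. The whole step carries a -58.0 kcal/mol reaction energy between the separate, relaxed molecules of both sides. The barrier is that of a single starting conformer.

Next comes the look of the saddle point. GFN2-xTB supplied the Wiberg bond orders and the charges. The saddle point shows a bond order of 1.68 for C6-C4 at the transition state, a bond order of 2.05 for C8-N1 and a bond order of 1.39 for N1-O3. The two new bonds come in with a bond order of 0.28 for C6-C8 and a bond order of 0.19 for C4-O3. Charge has moved between the partners as well: the substrate has given up electron density at the saddle point, and the fluorophenyl nitrile oxide has taken up electron density at the transition state.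

Last come the distances of the new bonds. The finished ring has C6-C8 of length 1.51 Å at the product end and C4-O3 at 1.44 Å at the product end. The optimised structure between the two sides has C6-C8 at 2.14 Å at the saddle point. The guess of 2.25 Å for C6-C8 was 0.11 Å too long. The other new bond stands with a C4-O3 length of 2.29 Å in the transition structure. The guess of 2.42 Å for C4-O3 was 0.13 Å too long.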